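What barrier, what lengths of the two breaking bonds and what kind of transition state belong to the step `C[N:1]1[C:8](=[O:7])[C:3](=O)[CH:6]=[C:5]1c1ccc(C(=O)C(F)(F)F)cc1>>C/[N:1]=[C:5](\c1ccc(C(=O)C(F)(F)F)cc1)[CH:6]=[C:3]=O.[C-:8]#[O+:7]`?

The forecaster could see the structures, the bonds that change, the level and the medium; it could see no number of the calculation. As drawn, from left to right, this step is a loss of carbon monoxide from a pyrrole-2,3-dione to an imidoylketene. The reactant has a five-membered ring. Going round it, the atoms are N1, C8, C3, C6 and C5. C8 and C3 are neighbouring carbonyl carbons, N1 carries a methyl group, and C5 carries a benzene ring with a trifluoroacetyl group at its para position. The bonds N1-C8 and C8-C3 break, and C8 leaves with O7 as carbon monoxide. C8-O7 rises to a triple bond, N1-C5 rises to a double bond, C6-C5 drops to a single bond and C3-C6 rises to a double bond, which leaves C3 as the ketene carbon.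

The forecaster reasoned that C8-C3 would be the weakest link of the ring since it would join two carbonyl carbons. It argued that the nitrogen lone pair would push electrons through C5 and C6 toward C3 once this bond lengthened. The forecaster judged that N1-C8 would behave as an amide-type bond with partial double-bond character and would resist stretching until late. The forecaster expected a transition state with C8-C3 far along toward cleavage and N1-C8 only moderately stretched. The forecaster reasoned that the climb would have to pay for lost amide conjugation and for a broken carbon-carbon bond. The forecaster pictured large geometric changes with product-like conjugation only partly developed at the saddle, and it concluded that the transition state would be central.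

Now the height of the barrier. Energies are given in electronic energy at PBE0-D3(BJ)/def2-SVP//B3LYP-D3(BJ)/def2-SVP in the gas phase, unless something else is named, and a barrier is counted from the reactant at its lowest located minimum. On the geometries optimised at B3LYP-D3(BJ)/def2-SVP, the saddle point's and those of the minima on both sides, the barrier in electronic energy above the reactant at its lowest located minimum in the gas phase comes to 44.8 kcal/mol at B3LYP-D3(BJ)/def2-SVP, 48.0 kcal/mol at PBE0-D3(BJ)/def2-TZVP, 50.7 kcal/mol at ωB97X-D/def2-SVP, 45.8 kcal/mol at ωB97X-D/def2-TZVP and 52.3 kcal/mol at PBE0-D3(BJ)/def2-SVP. The blind forecast of 38.0 kcal/mol for the barrier in electronic energy above the reactant at its lowest located minimum at PBE0-D3(BJ)/def2-SVP//B3LYP-D3(BJ)/def2-SVP in the gas phase lies 14.3 kcal/mol under the calculated value. The step as a whole comes with a reaction energy in electronic energy between the separate, relaxed molecules of the two sides at PBE0-D3(BJ)/def2-SVP//B3LYP-D3(BJ)/def2-SVP in the gas phase that comes to 49.5 kcal/mol. Continuum surroundings come in next. Going from the gas phase to a conductor-like polarizable continuum model of toluene at B3LYP-D3(BJ)/def2-SVP, in electronic energy, raises the barrier, counted from the reactant at its lowest located minimum, by 2.8 kcal/mol. Going from the gas phase to a conductor-like polarizable continuum model of acetonitrile at B3LYP-D3(BJ)/def2-SVP, in electronic energy, raises the barrier, counted from the reactant at its lowest located minimum, by 5.3 kcal/mol.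

Now the geometry of the saddle point, which has a single imaginary frequency of 216i cm-1. In that mode, N1-C8 makes up 38% of the stretching of the two breaking bonds in the imaginary mode, and C8-C3 makes up 62% of the stretching of the two breaking bonds in the imaginary mode. The path starts with an N1-C8 distance of 1.40 Å at the reactant end of the path and passes through an N1-C8 distance of 2.09 Å at the transition state. The forecast of 1.65 Å for N1-C8 is 0.44 Å shorter than the calculated value. At the other side of C8 the path starts with a C8-C3 distance of 1.57 Å at the reactant end of the path and passes through a C8-C3 distance of 2.27 Å at the transition state. The forecast of 2.10 Å for C8-C3 is 0.17 Å shorter than the calculated value.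

One convention comes before the look of the transition state: the charges are IAO charges and the bond orders are of Wiberg's kind, in the IAO basis, at B3LYP-D3(BJ)/def2-SVP. The bond order of N1-C8 at the transition state, 0.32, is larger than that of C8-C3, 0.24. The remaining ring atoms show a bond order of 1.67 for N1-C5 at the transition state, a bond order of 1.50 for C3-C6 and a bond order of 1.15 for C6-C5. In the leaving fragment the structure has a bond order of 2.32 for C8-O7. Along the path the bonds change in one stage. N1-C8 stands at 73% of its change in bond order at the transition state, and C8-C3 stands at 72% of its change in bond order. The blind forecast that the transition state would be central does not hold: the transition state is late. With the geometries unchanged, a better level, ωB97M-V/def2-TZVP, gives this step a barrier of 42.7 kcal/mol and a reaction energy of +29.8 kcal/mol.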